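Before any number is trusted, it pays to see what the drawing alone allows. The first reactant is `COC(=O)[C:3](C#N)=[N+:4]=[N-:7]`. Its carbon C3 carries a methyl ester group and a cyano group, and it is doubly bonded to N4, which bears the formal positive charge; the terminal nitrogen N7 bears the formal negative charge. The second reactant is `C[C:1]#[C:9]CO`, an alkyne in which C1 holds a methyl group and C9 holds a hydroxymethyl group. The product is `COC(=O)[C@:3]1(C#N)[N:4]=[N:7][C:9](CO)=[C:1]1C`, a ring of five atoms as drawn.

What must happen can be read off by comparing the two sides. C3-C1 forms and N7-C9 forms. The bond C3-N4 drops to a single bond, and the triple bond C1-C9 drops to a double bond. In the product C3 has four different neighbours: the ester group, the cyano group, N4 and C1.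

The drawing leaves several things open. Where on the path does the transition state lie? How far has each of the two new bonds come there? Do the bond changes run in one stage or in several? And how high is the climb?

None of these can be asked without agreed terms. For the bonds, by bond order is meant the Wiberg bond order in the IAO basis, by charge the IAO charge. For the energies, barriers are counted from the complex of the two partners; unless something else is named they are given in electronic energy, in the gas phase, at B3LYP-D3(BJ)/def2-SVP.

The place to start is the reactant end of the path, with the two gaps that have to close, from C3 to C1 and from N7 to C9. In the calculation, 3% into the stretch of the path in which the bonds change, the electronic energy at B3LYP-D3(BJ)/def2-SVP in the gas phase stands at 17.6 kcal/mol above the complex of the two partners; C3-C1 is 2.67 Å long (bond order 0.05), N7-C9 is 2.48 Å long (0.07).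

What needs to be known next is where the top of the profile stands. According to the computed path, the transition state comes at 36% of the stretch of the path in which the bonds change. Is that position matched by the state of the bonds? Here judged by how far the bond changes have come, the transition state is early. A sceptic then asks whether one of the two contacts carries the saddle point alone. On that question, N7-C9 and C3-C1 are about equally far along at the transition state.

Beyond the top, the same two distances and their bond orders are again what to look at, together with the energy. Further toward the product, 51% into the stretch of the path in which the bonds change, the electronic energy at B3LYP-D3(BJ)/def2-SVP in the gas phase stands at 23.4 kcal/mol above the complex of the two partners; C3-C1 is 2.18 Å long (bond order 0.42), N7-C9 is 1.96 Å long (0.53).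

Each new bond also has its own midpoint on the path. For the carbon-nitrogen contact, N7-C9 reaches half of its change at 51% of the stretch of the path in which the bonds change. For the carbon-carbon contact, C3-C1 reaches half of its change at 55% of that stretch. As for the number of stages, along the path the bonds change in one stage.

The height of the climb remains. The saddle point of the optimised path corresponds to a barrier of 26.3 kcal/mol in electronic energy above the complex of the two partners at B3LYP-D3(BJ)/def2-SVP in the gas phase. A single method is one witness only, and a second one on the same geometries yields a barrier of 28.2 kcal/mol in electronic energy above the complex of the two partners at ωB97M-V/def2-TZVP//B3LYP-D3(BJ)/def2-SVP in the gas phase.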